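Let us put the two structures on the board, `N[C:6](C[O:2][CH2:9]O)=[O:7]` on the left and `N[C:6]1([O:7][CH2:9]O)C[O:2]1` on the right, and begin where the forecaster began. The forecaster pictured one four-centre shift. In the forecaster's view the carbonyl oxygen would reach for the acetal-type carbon while the ether oxygen would let go of that carbon and close onto the amide carbon.

We can read the bookkeeping off the drawings ourselves. C9-O7 forms. C9-O2 breaks. C6-O2 forms, and with the methylene carbon between C6 and O2 that closes a three-membered ring. C6-O7 is drawn double on the left and drops to a single bond on the right. The reacting atoms C6, O2, C9 and O7 make a ring of four atoms.

Now the forecaster's line of thought toward a barrier. The forecaster argued that a four-membered arrangement would force poor overlap on all the changing bonds. It reasoned that the product would pay two penalties, the loss of the amide's conjugated carbonyl group and the making of an oxirane that carries both an amino and an alkoxy group on one carbon. The forecaster thought that the hydroxyl group on C9 would ease the departure of O2, and that the amino group on C6 would help O7 as a nucleophile. It judged that neither help would offset the penalties, so the barrier should be very high.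

On the look of the saddle point, the forecaster reasoned that the product would lie well above the reactant. It expected that the small ring would have to be close to complete before any stabilization came back, so the transition state should look like the product. Both new bonds were expected to be fairly short there. The forecaster held that the oxirane bond would close after the other one and would therefore be the longer of the two.

We turn to the calculation, geometry ahead of energy. The saddle point has a single imaginary frequency of 319i cm-1, and the calculation gives 2.38 Å for C6-O2 and 2.05 Å for C9-O7 and 2.33 Å for C9-O2 at the transition state. For the ends of the path it gives a C6-O2 distance of 1.45 Å at the product end of the path and a C9-O7 distance of 1.42 Å. How far has each bond come? A word on the yardstick: the charges are IAO charges and the bond orders are of Wiberg's kind, in the IAO basis. By that yardstick, C9-O2 stands at 72% of its change in bond order at the transition state, while C9-O7 stands at 36% of its change in bond order. For the ring-closing bond, C6-O2 stands at 2% of its change in bond order. Across the set, on average the three forming and breaking bonds stand at 37% of their change in bond order. Where does the charge go while C9 hangs between two oxygens? The calculation gives a charge of -0.39 e on O2 at the reactant end of the path and then a charge of -0.68 e on O2 at the transition state. The motion along the imaginary mode is worth a look as well: of the stretching of the three forming and breaking bonds in the imaginary mode, C9-O7 makes up 85%.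

Now the energies, and the convention comes with them: energies are given in electronic energy at B3LYP-D3(BJ)/def2-SVP in the gas phase, unless something else is named, and a barrier is counted from the minimum at the reactant end of the path. The calculation gives a reaction energy of 36.6 kcal/mol in electronic energy between the minima at the two ends of the path at B3LYP-D3(BJ)/def2-SVP in the gas phase. For the climb, the same saddle point gives a barrier in electronic energy above the minimum at the reactant end of the path in the gas phase of 73.9 kcal/mol at M06-2X/def2-TZVP, 70.8 kcal/mol at ωB97M-V/def2-TZVP and 69.3 kcal/mol at B3LYP-D3(BJ)/def2-SVP.

That leaves the verdicts, guess by guess. On the height: the blind forecast of 62.0 kcal/mol for the barrier in electronic energy above the minimum at the reactant end of the path at B3LYP-D3(BJ)/def2-SVP in the gas phase came out 7.3 kcal/mol too low. On the ring-closing distance: the blind forecast of 1.85 Å for C6-O2 at the transition state came out 0.53 Å too short. On the other new bond: the forecast of 1.80 Å for C9-O7 came out 0.25 Å too short. On the character of the saddle point: the blind forecast that the transition state would be late does not hold: this is an early transition state.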